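`Fc1ccc([C@H:8]2[CH:7]=[CH:2][S:4]2)cc1>>Fc1ccc(/[CH:8]=[CH:7]/[CH:2]=[S:4])cc1`

`FC(F)(F)c1ccc([C@@H:8]2[CH:7]=[CH:2][S:4]2)cc1>>FC(F)(F)c1ccc(/[CH:8]=[CH:7]/[CH:2]=[S:4])cc1`

Each of the two reactions drawn here, read from left to right, is a four-electron ring opening of a 2H-thiete.

Apart from the opposite handedness drawn at C8, which is arbitrary because both enantiomers of each reactant open alike, the single change between the two structures is one substituent on the benzene ring: the 4-fluorophenyl member carries a fluorine atom para to the ring carbon attached to C8, and the 4-(trifluoromethyl)phenyl member carries a trifluoromethyl group at that same position. Each reactant contains a four-membered ring of S4, C2, C7 and C8, with S4 bonded to both C2 and C8 and a double bond between C2 and C7. C8 is the saturated ring carbon, and it bears a hydrogen atom and the substituted phenyl group. The phenyl group therefore stands directly on an atom that loses a bond, whereas the changed group lies further off, on the far side of the benzene ring. In both reactions S4-C8 breaks, and no bond is drawn as forming. S4-C2 rises to a double bond, C7-C8 rises to a double bond, and C2-C7 drops to a single bond. Each product is an open-chain unsaturated thioaldehyde, with the substituted phenyl group on C8 and S4 at the other end of the chain of C8, C7 and C2.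

Both members' barriers are counted from the reactant at its lowest located minimum; no structure is optimised anew for either level: the geometries are those of B3LYP-D3(BJ)/def2-SVP; every barrier below is an electronic energy in the gas phase; gaps of 1.0 kcal/mol or less are left uncalled.

At B3LYP-D3(BJ)/def2-SVP the calculation gives 14.0 kcal/mol for the 4-fluorophenyl member and 15.7 kcal/mol for the 4-(trifluoromethyl)phenyl member; the gap is 1.7 kcal/mol, and the lower barrier is the 4-fluorophenyl member's.

The barriers at ωB97M-V/def2-TZVP are 21.6 kcal/mol for the 4-fluorophenyl member and 23.3 kcal/mol for the 4-(trifluoromethyl)phenyl member, a gap of 1.7 kcal/mol with the 4-fluorophenyl member as the lower.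

The change from B3LYP-D3(BJ)/def2-SVP to ωB97M-V/def2-TZVP moves the 4-fluorophenyl member's barrier by +7.6 kcal/mol and the 4-(trifluoromethyl)phenyl member's by +7.6 kcal/mol: taken as the 4-(trifluoromethyl)phenyl member's barrier less the 4-fluorophenyl member's, the gap is +1.7 kcal/mol before the change and after, the same to the tenth.

Across 120 counted pairs of 97 reactions in this class, the median size of a barrier's move is 6.1 kcal/mol, that of a gap's move 0.7 kcal/mol; 1.7 kcal/mol or less is the move of eight gaps in ten; of the 76 pairs with a called gap at B3LYP-D3(BJ)/def2-SVP the order is the same at ωB97M-V/def2-TZVP for 70, the other way round for none and too close to call for 6; the class's count takes in this pair too.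

Turning to a further pair of the class, take the gap at B3LYP-D3(BJ)/def2-SVP as the estimate of the gap at ωB97M-V/def2-TZVP, usually to within 1.7 kcal/mol; a single barrier is another matter: its median move, 6.1 kcal/mol, is at least twice the gap's, 0.7 kcal/mol; the 1.7 kcal/mol comes from the spread of the gaps' moves and says nothing of the error of either level.

Here the gap moves by 0.0 kcal/mol, which is within the allowance of 1.7 kcal/mol; the 4-fluorophenyl member has the lower barrier at B3LYP-D3(BJ)/def2-SVP and at ωB97M-V/def2-TZVP alike: the order holds.

How often such an estimate holds was counted on some computed cases of the class; for further cases it may hold less often.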